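`C=C[N:4](O)[O:8][CH:9]=C`

Look at N4-C9 and C9-O8 in `C=C[N:4](O)[O:8][CH:9]=C>>C=C[N+:4](O)([O-:8])[CH:9]=C`: which of the two has to be made, and which has to be broken? The bonds that change in this step: a carbon-nitrogen bond forms and a carbon-oxygen bond breaks; the members of its class, steps that start from one molecule, drawn from two public data sets and recomputed here, share this pattern. For the class it counts which bonds change and which of them share an atom, nothing else in the molecule; no member has more than 10 non-hydrogen atoms.

What is the reactant? It is a neutral open chain with no ring in it. Where do you start reading it? Start at N4, which carries three substituents: a vinyl group, a hydroxy group and O8. You then see that O8 is a bridge, bonded to N4 on one side and to C9 on the other. C9 belongs to a second vinyl group: it carries one hydrogen and is doubly bonded to a terminal methylene carbon. Which group changes its place? It is the vinyl group on O8: C9-O8 breaks and N4-C9 forms in the same step, and the group passes from O8 to the neighbouring N4. At the saddle point the reacting atoms N4, O8 and C9 form a ring of three atoms.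

What is new in the product? N4 now bears four substituents and a formal positive charge, with N4-C9 as its new bond. O8, bonded to N4 alone, bears a formal negative charge. The two charges stand on adjacent atoms, so the product, like the reactant, is neutral overall.

The geometries come from B3LYP-D3(BJ)/def2-SVP; the barriers, electronic energies in the gas phase, count from the minimum at the reactant end of the path. This step's barrier reads 51.7 kcal/mol at B3LYP/def2-SVP and 50.3 kcal/mol at B3LYP-D3(BJ)/def2-SVP, a move by -1.4 kcal/mol. That move has a median of -0.8 kcal/mol in its class (120 steps computed alike) and runs from -1.8 kcal/mol to -0.2 kcal/mol in eight of ten: this step lies inside that span. The class moves by -0.8 kcal/mol in the median, by less than its allowance; on a single step the median may help or not; for a next step of this class computed alike, add the class's median to its barrier at B3LYP/def2-SVP and allow 1.0 kcal/mol either way for the barrier at B3LYP-D3(BJ)/def2-SVP: in the class itself that held for eight of ten or more of the steps. This step's own barriers, 51.7 kcal/mol at B3LYP/def2-SVP and 50.3 kcal/mol at B3LYP-D3(BJ)/def2-SVP, differ by 1.4 kcal/mol; once the median is added the distance is 0.6 kcal/mol (the sum: 50.9 kcal/mol): within the allowance. This step is one of the 120 steps counted.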